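`N#C[C:3]1=[C:2](c2ccc([N+](=O)[O-])cc2)[C@H:8]2O[C@@H:6]1[CH:7]=[CH:9]2>>N#C[C:3]#[C:2]c1ccc([N+](=O)[O-])cc1.o1[cH:8][cH:9][cH:7][cH:6]1`

`N#C[C:3]1=[C:2](c2c(F)c(F)c(F)c(F)c2F)[C@@H:8]2O[C@H:6]1[CH:7]=[CH:9]2>>N#C[C:3]#[C:2]c1c(F)c(F)c(F)c(F)c1F.o1[cH:8][cH:9][cH:7][cH:6]1`

As drawn, from left to right, either reaction is a retro-Diels-Alder loss of an alkyne from a 7-oxanorbornadiene to a furan.

The single change between the two structures is the aryl group on C2. The 4-nitrophenyl member carries a benzene ring with a nitro group at the position opposite the carbon bound to C2; the pentafluorophenyl member carries a benzene ring with a fluorine atom on each of the five other ring carbons. In each member this group stands directly on C2, an atom at which a bond breaks. The rest of the drawing is common to the two reactions. Each reactant is a bicycle whose bridgehead carbons, C6 and C8, are linked by a bridging oxygen atom and by two carbon bridges. One bridge is the unsubstituted alkene C7 and C9, with C7 on C6 and C9 on C8. The other is the double bond between C3 and C2, and C3 bears the cyano group. Two bonds break, C8-C2 and C6-C3, and the drawing shows no new bond between atoms that were apart. C3-C2 becomes a triple bond, C8-C9 and C7-C6 each rise to a double bond, and C9-C7 drops to a single bond. The bridging oxygen stays on C6 and C8 and becomes the ring oxygen of unsubstituted furan, a product common to the two reactions. The second product is an alkyne with the cyano group on C3 and the aryl group on C2.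

Which barrier is the lower is said only for gaps over 1.0 kcal/mol; the geometries come from the gas phase for both media; the two barriers have the same kind of zero: the reactant at its lowest located minimum; the numbers compared are electronic energies at B3LYP-D3(BJ)/def2-SVP.

The barriers in the gas phase are 33.4 kcal/mol for the 4-nitrophenyl member and 31.3 kcal/mol for the pentafluorophenyl member; between the two lies a gap of 2.1 kcal/mol, the pentafluorophenyl member being the lower.

The 4-nitrophenyl member comes to a barrier of 33.2 kcal/mol in a conductor-like polarizable continuum model of toluene, the pentafluorophenyl member to one of 31.3 kcal/mol, a gap of 1.9 kcal/mol with the pentafluorophenyl member as the lower.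

Set against the gas phase, the conductor-like model of toluene moves the 4-nitrophenyl member's barrier by -0.2 kcal/mol and the pentafluorophenyl member's by 0.0 kcal/mol; taken as the pentafluorophenyl member's barrier less the 4-nitrophenyl member's, the gap is -2.1 kcal/mol in the gas phase and -1.9 kcal/mol in the conductor-like model of toluene, a move of 0.2 kcal/mol.

Taking the counted pairs of the class together, 202 pairs of 157 reactions, a single barrier moves by a median of 0.1 kcal/mol, the gap of a pair by a median of 0.1 kcal/mol, signs left aside; eight of ten gaps stay within 0.2 kcal/mol; the order that is called in the gas phase, in 95 pairs, stands in the conductor-like model of toluene in 93, is turned round in none and is too close to call in 2; this pair is one of those counted.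

With a further pair of the class in view, the estimate of the gap in the conductor-like model of toluene is the gap in the gas phase, to within 0.2 kcal/mol in eight cases of ten; a barrier by itself moves by 0.1 kcal/mol in the median, no further than a gap (0.1 kcal/mol); what is counted is what the change of medium does to a pair's gap, not the error of the continuum model.

For this pair the gap's move is 0.2 kcal/mol: within the 0.2 kcal/mol that covers eight cases of ten; the pair's order holds: the pentafluorophenyl member has the lower barrier in the gas phase and in the conductor-like model of toluene.

How often such an estimate holds was counted on some computed cases of the class; for further cases it may hold less often.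

On the same geometries the more reliable ωB97M-V/def2-TZVP gives gas-phase barriers of 40.0 kcal/mol for the 4-nitrophenyl member and 38.8 kcal/mol for the pentafluorophenyl member.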